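`C[C:1](=[O:10])[C:4](C1CCC1)=[C:3]=[O:5].C[C:6]#[CH:8]>>C[c:1]1[o:10][c:6](C)[cH:8][c:3](=[O:5])[c:4]1C1CCC1`

`COC[C:4](=[C:3]=[O:5])[C:1](C)=[O:10].C[C:6]#[CH:8]>>COC[c:4]1[c:3](=[O:5])[cH:8][c:6](C)[o:10][c:1]1C`

Read from left to right, both reactions drawn here are of one class: each is a [4+2] cycloaddition of an alpha-oxoketene with an alkyne to a 4H-pyran-4-one.

One change between the two drawings: the group on C4 is a cyclobutyl ring in the cyclobutyl member and a methoxymethyl chain in the methoxymethyl member. Each group is attached to C4 through one carbon: a ring carbon of the four-membered ring, or the methylene that carries the methoxy oxygen. Rest of the ketene partner, same in both: C4 is double-bonded to the ketene carbon C3, which carries O5, and singly bonded to the acetyl carbon C1, which carries O10 and a methyl. The other reactant in both members is propyne: C6 carries the methyl, C8 is the terminal carbon with its hydrogen. Two bonds form, O10-C6 and C3-C8. As drawn in the product, C1-C4 rises to a double bond, O10-C1 and C4-C3 each drop to a single bond, and C6-C8 goes from triple to double. C4 itself gains no new partner and loses none; it sits next to C3, one end of a forming bond. Each product is a six-membered ring with one oxygen in it. Its atoms run O10, C1, C4, C3, C8, C6, with O5 as the carbonyl oxygen on C3 and the group still on C4.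

Each structure is the one optimised at B3LYP-D3(BJ)/def2-SVP, whatever the level of its energy; both members' barriers are counted from the separated molecules; the barriers are told in electronic energy, in the gas phase; a gap is called only where it is larger than 1.0 kcal/mol. At B3LYP-D3(BJ)/def2-SVP the barrier is 15.8 kcal/mol for the cyclobutyl member and 13.4 kcal/mol for the methoxymethyl member, a gap of 2.4 kcal/mol with the methoxymethyl member as the lower. For the cyclobutyl member the barrier at B3LYP-D3(BJ)/def2-TZVP is 19.4 kcal/mol, for the methoxymethyl member it is 17.4 kcal/mol; between the two lies a gap of 2.0 kcal/mol, the methoxymethyl member being the lower. With the change of level the cyclobutyl member's barrier moves by +3.6 kcal/mol and the methoxymethyl member's by +4.0 kcal/mol; taken as the methoxymethyl member's barrier less the cyclobutyl member's, the gap is -2.4 kcal/mol at B3LYP-D3(BJ)/def2-SVP and -2.0 kcal/mol at B3LYP-D3(BJ)/def2-TZVP, a move of 0.4 kcal/mol. Among 299 counted pairs that 216 reactions of the class form, the median size of a barrier's move is 3.6 kcal/mol, that of a gap's move 0.3 kcal/mol; 0.6 kcal/mol or less holds for eight of ten gaps; of the 196 pairs whose gap is called at B3LYP-D3(BJ)/def2-SVP, the order is kept at B3LYP-D3(BJ)/def2-TZVP by 179, turned round by none and too close to call for 17; this pair is one of those counted. As for a further pair of this class, the gap at B3LYP-D3(BJ)/def2-SVP carries over to B3LYP-D3(BJ)/def2-TZVP as it is, within 0.6 kcal/mol in eight cases of ten; the barriers themselves move at least twice as far: 3.6 kcal/mol in the median against 0.3 kcal/mol; what is counted is how the change of level carries through a pair, not the error of either level. For this pair the gap's move is 0.4 kcal/mol: within the 0.6 kcal/mol of eight in ten; and the order stands: the lower barrier is the methoxymethyl member's at B3LYP-D3(BJ)/def2-SVP and at B3LYP-D3(BJ)/def2-TZVP.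

How often such an estimate holds was counted on some computed cases of the class; for further cases it may hold less often.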